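For the step `C[N:9](C(N)=O)[CH2:5][CH2:8]C>>[H]/[C-:5]=[N+:9](\C)C(N)=O.C[CH3:8]`, with C8-H5 to be made and C5-H5 and C5-C8 to be broken, how far apart do the barriers from two kinds of calculation lie, and what does that say for a next step of the same class? The steps classed with this one are steps that start from one molecule, taken from two public data sets and computed anew; they share one pattern of bonds with it: a carbon-hydrogen bond forms, a carbon-carbon bond breaks, a carbon-hydrogen bond breaks and a carbon-nitrogen single bond becomes a double bond. In the steps of one class the same bonds change and the same ones share an atom; the members have at most 10 non-hydrogen atoms. The reactant `C[CH2:8][CH2:5][N:9](C)C(N)=O` is a urea in which N9 bears a methyl group, the carbamoyl group and a propyl chain. C5 is the methylene carbon of that chain bound to N9, and it carries H5 and one further hydrogen. C8 is the next methylene carbon along the chain, and it carries two hydrogens and the terminal methyl group. H5 passes from C5 to C8 and C5-C8 breaks, which divides the reactant into two molecules. At the saddle point C5, H5 and C8 form a ring, and N9 lies outside it. C8 departs with its methyl group as ethane, `C[CH3:8]`, in which C8-H5 is the new bond. In the other product, `[H]/[C-:5]=[N+:9](\C)C(N)=O`, C5-N9 rises to a double bond, C5 bears one hydrogen and a formal negative charge, and N9 bears a formal positive charge. Gas phase, electronic energies, barriers from the minimum at the reactant end of the path; the geometries come from B3LYP-D3(BJ)/def2-SVP. The barrier of this step: 74.0 kcal/mol at B3LYP/def2-SVP; 73.9 kcal/mol at B3LYP-D3(BJ)/def2-SVP; the move, -0.1 kcal/mol. Among the 94 steps of its class computed alike the median move is 0.0 kcal/mol; between -0.5 kcal/mol and +0.4 kcal/mol lie eight of ten: this step lies inside that span. The class's median move is small, 0.0 kcal/mol, so it is the allowance that counts; take the barrier at B3LYP/def2-SVP of a next step computed alike and add the median of its class; the barrier at B3LYP-D3(BJ)/def2-SVP should lie within 0.5 kcal/mol of that: eight of ten or more of the counted steps lay inside. This step itself: 74.0 kcal/mol at B3LYP/def2-SVP against 73.9 kcal/mol at B3LYP-D3(BJ)/def2-SVP, 0.1 kcal/mol apart; with the median added 74.0 kcal/mol, 0.1 kcal/mol apart: within the allowance. This step belongs to the 94 steps counted.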